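`CCC[C:9]#[N+:3][S-:8].CS[CH:7]=[CH2:6]>>CCC[C:9]1=[N:3][S:8][CH2:6][C@@H:7]1SC`

`CCC[C:9]#[N+:3][S-:8].CNC(=O)[CH:7]=[CH2:6]>>CCC[C:9]1=[N:3][S:8][CH2:6][C@H:7]1C(=O)NC`

One class holds both reactions shown: taken from left to right as drawn, either one is a 1,3-dipolar cycloaddition of a nitrile sulfide to an alkene.

The single change between the two structures is the group on C7: a methylthio group in the methylthio member, a methylcarbamoyl group in the methylcarbamoyl member. On the left-hand side of each reaction stand two molecules. One is the same in both reactions: a nitrile sulfide with a propyl chain on C9, drawn with a triple bond C9-N3, a positive charge on N3 and a negative charge on S8. The other is an alkene with the double bond C7-C6, where C6 is a methylene end and C7 carries a hydrogen and the varied group. On the right-hand side stands one molecule. It has a five-membered ring holding one nitrogen and one sulfur, and it carries no formal charges. The ring runs C9, N3, S8, C6, C7 and back to C9. The new bonds are C9-C7 and S8-C6. C7-C6 drops to a single bond, and C9-N3 is drawn double on the right-hand side. No pair of labelled atoms loses its bond altogether. In the methylthio member, a sulfur atom bearing a methyl group is attached to C7; in the methylcarbamoyl member, it is a carbonyl carbon, whose nitrogen bears a methyl group. On both sides of both reactions the group sits directly on C7, an atom whose bonds change; on the right-hand side, C7 is a ring carbon next to C9 and C6.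

The structures of reactants and products were optimised once, at B3LYP-D3(BJ)/def2-SVP, and both levels use them; the four reaction energies are electronic energies, computed for the gas phase; for both members the reaction energy is taken between the separate, relaxed molecules of the two sides, right-hand side less left-hand side; lower means more negative or less positive, and a lower member is named only where the two differ by more than 1.0 kcal/mol.

For the reaction energy at M06-2X/def2-TZVP the calculation returns -42.8 kcal/mol for the methylthio member and -45.3 kcal/mol for the methylcarbamoyl member; the difference comes to 2.5 kcal/mol, and the lower value belongs to the methylcarbamoyl member.

At ωB97M-V/def2-TZVP the reaction energy of the methylthio member is -48.8 kcal/mol and that of the methylcarbamoyl member -51.3 kcal/mol; the two differ by 2.5 kcal/mol, with the methylcarbamoyl member the lower.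

Run the methylcarbamoyl member's reaction forwards and the methylthio member's backwards, on paper: the energy of that exchange is the methylcarbamoyl member's reaction energy less the methylthio member's.

Putting ωB97M-V/def2-TZVP in place of M06-2X/def2-TZVP shifts the methylthio member's reaction energy by -6.0 kcal/mol and the methylcarbamoyl member's by -6.0 kcal/mol; the difference is -2.5 kcal/mol both times: unchanged to the tenth.

From 621 reactions of this class 1,131 pairs were formed and counted: a reaction energy shifts by 6.0 kcal/mol in the median, a difference by 0.4 kcal/mol (sizes only); eight in ten differences change by 0.8 kcal/mol at most; a lower member is named at M06-2X/def2-TZVP in 890 pairs; at ωB97M-V/def2-TZVP that member stays lower in 823, gives way in none, and the call is too close in 67; that count includes this pair.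

On a further pair from this class, the difference at M06-2X/def2-TZVP serves as the estimate at ωB97M-V/def2-TZVP, to within 0.8 kcal/mol eight times out of ten; in 823 of the 890 ranked pairs the lower member stays the same; one reaction energy alone shifts by 6.0 kcal/mol in the median, at least double the 0.4 kcal/mol of a difference; what is measured is the change of level, not the error of either level.

In this pair the difference is the same to the tenth at both settings, within the rule's 0.8 kcal/mol; the methylcarbamoyl member stays the lower member, at M06-2X/def2-TZVP and at ωB97M-V/def2-TZVP.

How often such an estimate holds was counted on some computed cases of the class; for further cases it may hold less often.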